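`C[C@@H:4]1[CH:5]=[C:7](c2ccccc2)[O:1]1`

O1-C4 has to break, and no bond between a new pair of atoms has to form; the other three bonds of the ring change their order. O1-C7 rises to a double bond, C5-C4 rises to a double bond, and C7-C5 drops to a single bond. Written with its labels, the whole change is `C[C@@H:4]1[CH:5]=[C:7](c2ccccc2)[O:1]1>>C/[CH:4]=[CH:5]/[C:7](c1ccccc1)=[O:1]`. One molecule goes over into one molecule, with nothing added and nothing removed.

The reactant, `C[C@@H]1C=C(c2ccccc2)O1`, is a four-membered ring of three carbons and one oxygen, with one carbon-carbon double bond inside the ring. With its labels it reads `C[C@@H:4]1[CH:5]=[C:7](c2ccccc2)[O:1]1`. The oxygen O1 is joined to two ring carbons, C4 and C7. C4 is the saturated ring carbon: it carries a methyl group and a hydrogen, and it is a stereocentre as drawn. C5, its neighbour in the ring, carries one hydrogen and no other group. C7 carries the phenyl group and is the ring carbon joined to both O1 and C5.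

The product, `C/C=C/C(=O)c1ccccc1`, labelled `C/[CH:4]=[CH:5]/[C:7](c1ccccc1)=[O:1]`, is an open chain, a phenyl ketone. O1 ends up as the carbonyl oxygen on C7. The phenyl group stays on C7, so it sits directly on the carbonyl carbon. C5 links C7 to C4, and each of these two chain carbons keeps its one hydrogen. The methyl group stays on C4, at the end of the chain. The stereocentre of the reactant has gone over into a double bond drawn in the (E) form, with the methyl group and C7 on opposite sides of it.

A card of this reaction's class is counted over 54 reactions that we have computed ourselves, each with a path that joins its two ends; each is, as drawn, a four-electron ring opening of a 2H-oxete; all of them are computed here along the path that forms the new stereogenic double bond in the (E) form, start from a 2H-oxete with two groups, one of them a methyl group, and have 10 to 16 non-hydrogen atoms in all. Energies are electronic energies at ωB97M-V/def2-TZVP//B3LYP-D3(BJ)/def2-SVP in the gas phase; a barrier counts from the minimum at the reactant end of the path. On the card the middle eight tenths of the barriers run from 18.9 kcal/mol to 26.8 kcal/mol, around a median of 24.9 kcal/mol. With each member left out in turn, the median of the others misses its barrier by 2.8 kcal/mol on the mean and comes within two kcal/mol for 56% of them. Made without this reaction, the estimate is 24.9 kcal/mol. Calculated, the barrier is 25.5 kcal/mol. This barrier lies inside the span in which eight of ten of the card's barriers lie. The estimate missed by 0.6 kcal/mol, too low; that is smaller than the card's mean error of 2.8 kcal/mol. At the saddle point, for O1-C4 the card's middle eight tenths run from 1.96 Å to 2.07 Å, the card's estimate is 1.98 Å, the calculated length 1.96 Å. The saddle point is central, judged by how far the bond changes have come.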